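`C[C:4](C)=[N+:3]=[N-:6].c1coc([C:5]#[CH:1])n1`

Five atoms make the ring I care about: C4, N3, N6, C1 and C5. Let me write the step out first: `C[C:4](C)=[N+:3]=[N-:6].c1coc([C:5]#[CH:1])n1>>C[C:4]1(C)[N:3]=[N:6][CH:1]=[C:5]1c1ncco1`. As drawn, from left to right, this step is a 1,3-dipolar cycloaddition of a diazo compound to an alkyne.

I read the drawing atom by atom. C4 is the diazo carbon, and it carries two methyl groups. N3 is the central nitrogen and bears the formal positive charge. N6 is the terminal nitrogen and bears the formal negative charge. C1 is the alkyne carbon with the hydrogen. C5 is the other alkyne carbon, and it bears the oxazole ring. That oxazole ring is drawn alike on both sides, so I set it aside.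

Two bonds form: C4-C5 and N6-C1. C4 joins C5 and N6 joins C1, so a ring of five atoms closes. In the product C4 holds both methyl groups and has four single bonds. C4-N3 drops to a single bond. C5-C1 goes from a triple bond to a double bond. C1 keeps its hydrogen, and the drawn product carries no formal charge.

Before any number, I fix my terms. Energies are given in electronic energy at B3LYP-D3(BJ)/def2-SVP in the gas phase, unless something else is named, and a barrier is counted from the complex of the two partners. Also, bond orders are Wiberg bond orders in the IAO basis.

The pairs to watch are C4 with C5 and N6 with C1. 25% of the way along the stretch of the path in which the bonds change the electronic energy at B3LYP-D3(BJ)/def2-SVP in the gas phase lies 10.2 kcal/mol above the complex of the two partners; C4-C5 measures 2.47 Å (bond order 0.16), N6-C1 measures 2.39 Å (0.17).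

Where does the transition state lie? The transition state is reached at 34% of the stretch of the path in which the bonds change.

How high does that point stand? The calculation gives a barrier of 10.9 kcal/mol above the complex of the two partners, in electronic energy at B3LYP-D3(BJ)/def2-SVP in the gas phase. Beside it stands a barrier of 12.1 kcal/mol above the complex of the two partners, in electronic energy at ωB97M-V/def2-TZVP//B3LYP-D3(BJ)/def2-SVP in the gas phase.

How far have the two forming bonds come at the transition state? The two forming bonds have made 23% of their change in bond order at the transition state, on average: by that measure (under 40% early, over 60% late) it is early; where it lies on the way, in per cent of the stretch, is another measure.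

What do C4 with C5 and N6 with C1 show at a point beyond the transition state? 75% of the way along the stretch of the path in which the bonds change the electronic energy at B3LYP-D3(BJ)/def2-SVP in the gas phase lies 17.0 kcal/mol below the complex of the two partners; C4-C5 measures 1.84 Å (bond order 0.79), N6-C1 measures 1.82 Å (0.79). From the point at 75% of that stretch the energy has 38.9 kcal/mol yet to fall to the minimum at the product end of the path. The calculation finds a reaction energy between the minima at the two ends of the path, in electronic energy at B3LYP-D3(BJ)/def2-SVP in the gas phase that comes to -55.9 kcal/mol.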